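`NC(O)([C:3](O)=[O:6])[C:2](N)([OH:1])[CH3:9]`

Let us start with the bonds. C3-C9 forms and O6-H1 forms; C9-C2 breaks and O1-H1 breaks. Along with these, C2-O1 rises to a double bond and C3-O6 drops to a single bond. We write the whole change on the board as `NC(O)([C:3](O)=[O:6])[C:2](N)([OH:1])[CH3:9]>>NC(O)([C:3](O)([OH:6])[CH3:9])[C:2](N)=[O:1]`.

What does that mean in words? In the reactant `[CH3:9][C:2](N)([OH:1])C(N)(O)[C:3](=[O:6])O` the methyl carbon C9 sits on C2, and C2 also bears an amino group and the hydroxyl group made of O1 and H1. C3 is the carbon of the carboxylic acid group, and O6 is its carbonyl oxygen. C2 and C3 are both joined to the same central carbon, which itself carries an amino and a hydroxyl group and keeps all its bonds. The methyl group passes from C2 to C3, and the hydrogen H1 passes from O1 to O6. In the product `[CH3:9][C:3](O)([OH:6])C(N)(O)[C:2](N)=[O:1]` we read an amide at C2, and at C3 a carbon with two hydroxyl groups and the methyl group. At the saddle point the reacting atoms form a ring of six atoms.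

Now we need an energy, and for that a convention: barriers are counted from the minimum at the reactant end of the path; unless something else is named they are given in electronic energy, in the gas phase, at B3LYP-D3(BJ)/def2-SVP. The saddle point and the minima on both sides were optimised at B3LYP-D3(BJ)/def2-SVP, and every other level we bring in is a single point on those geometries.

How high is the barrier for moving a methyl group and a hydrogen in the same step? For the geometry's own level we write down a barrier in electronic energy above the minimum at the reactant end of the path at B3LYP-D3(BJ)/def2-SVP in the gas phase that comes to 55.1 kcal/mol. Where does the product end lie? There we find a reaction energy of -7.7 kcal/mol in electronic energy between the minima at the two ends of the path at B3LYP-D3(BJ)/def2-SVP in the gas phase.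

What do the other levels make of this one saddle point? We begin with the neighbour by name, where we have a barrier in electronic energy above the minimum at the reactant end of the path at B3LYP/def2-SVP//B3LYP-D3(BJ)/def2-SVP in the gas phase that comes to 56.4 kcal/mol. As a shift, set against B3LYP-D3(BJ)/def2-SVP, B3LYP/def2-SVP//B3LYP-D3(BJ)/def2-SVP raises the barrier, counted from the minimum at the reactant end of the path, by 1.3 kcal/mol, both in electronic energy in the gas phase. For the product end the same level yields a reaction energy of -7.6 kcal/mol in electronic energy between the minima at the two ends of the path at B3LYP/def2-SVP//B3LYP-D3(BJ)/def2-SVP in the gas phase.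

Then we turn to the remaining level, which comes out with a barrier in electronic energy above the minimum at the reactant end of the path at M06-2X/def2-TZVP//B3LYP-D3(BJ)/def2-SVP in the gas phase that comes to 61.4 kcal/mol. Its reaction energy is next on the board, a reaction energy of -7.2 kcal/mol in electronic energy between the minima at the two ends of the path at M06-2X/def2-TZVP//B3LYP-D3(BJ)/def2-SVP in the gas phase. And for the barrier, set against B3LYP-D3(BJ)/def2-SVP, M06-2X/def2-TZVP//B3LYP-D3(BJ)/def2-SVP raises the barrier, counted from the minimum at the reactant end of the path, by 6.2 kcal/mol, both in electronic energy in the gas phase.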